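`CC(C)c1ccc(-[c:7]2[n:3][n:8][n:1](C)[n:5]2)cc1`

Two bonds have to be broken in this case, C7-N3 and N1-N8, and the drawing shows no bond that has to be made anew. The step as drawn is `CC(C)c1ccc(-[c:7]2[n:3][n:8][n:1](C)[n:5]2)cc1>>CC(C)c1ccc([C:7]#[N+:5][N-:1]C)cc1.[N:3]#[N:8]`.

The step drawn here, read from left to right, is a loss of dinitrogen from a 2,5-disubstituted tetrazole to a nitrile imine.

The reactant holds a five-membered ring made of C7 and the four nitrogen atoms N3, N8, N1 and N5. C7 bears a phenyl ring with an isopropyl group in the para position, and N1 bears the methyl group. Going round the ring, C7 is bonded to N3 and N5, N3 to N8, N8 to N1, and N1 to N5. Cutting C7-N3 and N1-N8 takes N3 and N8 out of the ring as one unit, the dinitrogen `[N:3]#[N:8]`. What remains is the open chain C7, N5, N1 of `C[N-:1][N+:5]#[C:7]c1ccc(C(C)C)cc1`, with the aryl group at one end and the methyl group at the other. In that drawing C7-N5 is a triple bond, and N5 stands between C7 and N1. The dinitrogen has N8-N3 as a triple bond. The phenyl ring and its isopropyl group appear unchanged on both sides of the arrow, and so does the methyl group on N1.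

Two conventions apply from here on. Energies are given in electronic energy at B3LYP-D3(BJ)/def2-SVP in the gas phase, unless something else is named, and a barrier is counted from the minimum at the reactant end of the path. Bond orders are Wiberg bond orders in the IAO basis.

The path runs in one stage. The atoms to look at along it are those of the two ring bonds, C7 and N3 on one side, N1 and N8 on the other. At C7-N3 and N1-N8 the calculation finds that at 50% of the stretch of the path in which the bonds change the electronic energy at B3LYP-D3(BJ)/def2-SVP in the gas phase is 43.5 kcal/mol above the minimum at the reactant end of the path, with C7-N3 at 1.75 Å (bond order 0.61), N1-N8 at 2.10 Å (0.40).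

Where does the transition state lie on this path? The transition state lies at 55% of the stretch of the path in which the bonds change. How far have the two breaking bonds changed at that saddle point? The two breaking bonds have made 69% of their change in bond order at the transition state, on average: by that measure (under 40% early, over 60% late) it is late; where it lies on the way, in per cent of the stretch, is another measure. How high does that saddle point stand? The climb comes out as a 44.0 kcal/mol barrier in electronic energy above the minimum at the reactant end of the path at B3LYP-D3(BJ)/def2-SVP in the gas phase, with a 51.6 kcal/mol barrier in electronic energy above the minimum at the reactant end of the path at ωB97M-V/def2-TZVP//B3LYP-D3(BJ)/def2-SVP in the gas phase beside it.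

Look again at C7-N3 and N1-N8: at 98% of the stretch of the path in which the bonds change the electronic energy at B3LYP-D3(BJ)/def2-SVP in the gas phase is 32.0 kcal/mol above the minimum at the reactant end of the path, with C7-N3 at 2.41 Å (bond order 0.08), N1-N8 at 2.54 Å (0.08). The point at 98% of that stretch is not the path's end: its energy stands 6.8 kcal/mol above the minimum at the product end of the path. The calculation gives a reaction energy in electronic energy between the minima at the two ends of the path at B3LYP-D3(BJ)/def2-SVP in the gas phase that comes to 25.2 kcal/mol.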